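Groups at the reacting atoms, read off `C[C:4]1([OH:7])C(N)C[CH:9]1O>>C[C:4](C(N)C[CH2:9]O)=[O:7]`: C4 bears a methyl group and the hydroxyl group of O7 and H7, and C9, bonded directly to C4, bears another hydroxyl group and one hydrogen. The second ring neighbour of C4 carries an amino group and one hydrogen, and a ring methylene links that carbon to C9. What is called its class here: steps of two public data sets, computed anew, whose bonds form, break and change in order between the same elements and in the same pattern as this one's.

The reactant is a neutral cyclobutane, four carbons in its ring, with hydroxyl groups on two neighbouring ring carbons. C4 has no hydrogen of its own: its four neighbours are the methyl carbon, O7, C9 and the amino-bearing ring carbon. C9 has its hydroxyl oxygen, one hydrogen, C4 and the ring methylene.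

Four bonds change. C9-C4, the ring bond between the two hydroxyl-bearing carbons, breaks, and the ring opens. O7-H7 breaks too, and H7 passes from oxygen to carbon: C9-H7 is the new bond. C4-O7 rises to a double bond. No other molecule takes part, and reactant and product are isomers. The amino group and the methyl group stand in none of the changing bonds. At the saddle point the reacting atoms C4, O7, H7 and C9 form a ring of four atoms.

The product `C[C:4](=[O:7])C(N)C[CH2:9]O` is an open chain with a ketone at C4, whose carbonyl carbon carries the methyl group and the amino-bearing carbon. C9 is now the end of the chain: a carbon with two hydrogens, one of them the former H7, and a hydroxyl group.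

Both barriers are electronic energies in the gas phase, counted from the minimum at the reactant end of the path, on geometries from B3LYP-D3(BJ)/def2-SVP. 71.8 kcal/mol at B3LYP/def2-SVP, 71.5 kcal/mol at B3LYP-D3(BJ)/def2-SVP: this step's barrier moves by -0.3 kcal/mol between the two. Over 194 steps of the class, computed alike, that change has a median of 0.0 kcal/mol; its middle eight tenths run from -0.4 kcal/mol to +0.4 kcal/mol: this step lies inside that span. Between B3LYP/def2-SVP and B3LYP-D3(BJ)/def2-SVP the class's median move is small, 0.0 kcal/mol: on a next step of this class computed alike it is the allowance that counts: 0.4 kcal/mol around the barrier at B3LYP/def2-SVP with the median added, as in eight of ten or more of these steps. This step's own sum, 71.8 kcal/mol, misses its barrier at B3LYP-D3(BJ)/def2-SVP by 0.3 kcal/mol: within the allowance; taken as it is, the barrier at B3LYP/def2-SVP misses that at B3LYP-D3(BJ)/def2-SVP by 0.3 kcal/mol; this step is itself among the 194 steps counted.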